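At the reactant end of the path lie two separate molecules, the nitrile ylide `[CH:8]#[N+:2][CH2-:4]` and the nitrile `CCC[C:5]#[N:7]`. In the ylide, C8 carries one hydrogen and is joined to N2 by a triple bond; N2 carries the positive formal charge and is joined by a single bond to C4, a methylene end with the negative formal charge. In the nitrile, C5 bears a propyl chain and is joined to N7 by a triple bond. The reaction as drawn is `[CH:8]#[N+:2][CH2-:4].CCC[C:5]#[N:7]>>CCC[C:5]1=[N:7][CH2:4][N:2]=[CH:8]1`. The step drawn here, read from left to right, is a 1,3-dipolar cycloaddition of a nitrile ylide to a nitrile. The drawn product holds a five-membered ring and carries no formal charges. Two bonds form, C8-C5 and C4-N7. C5-N7 and C8-N2 are each drawn triple on the left and double on the right. C4 stays a methylene carbon, now between N7 and N2, and C8 keeps its hydrogen. The propyl chain stays on C5. The ring has two nitrogen atoms, N2 and N7, with C4 between them. The drawing leaves open how high the path climbs and where on it the transition state stands.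

In what comes, unless something else is named, an energy here is an electronic energy at B3LYP-D3(BJ)/def2-SVP in the gas phase, and a barrier is counted from the complex of the two partners. The bond orders are of Wiberg's kind, in the IAO basis. Along the path the pairs of atoms to watch are C8 with C5 and C4 with N7. At 3% of the stretch of the path in which the bonds change the electronic energy at B3LYP-D3(BJ)/def2-SVP in the gas phase is 8.5 kcal/mol above the complex of the two partners, with C8-C5 at 2.64 Å (bond order 0.07), C4-N7 at 2.62 Å (0.05). Where does the transition state lie? The transition state comes at 35% of the stretch of the path in which the bonds change. How high is it? The calculation gives a barrier in electronic energy above the complex of the two partners at B3LYP-D3(BJ)/def2-SVP in the gas phase that comes to 13.9 kcal/mol. Beside it stands a barrier in electronic energy above the complex of the two partners at ωB97M-V/def2-TZVP//B3LYP-D3(BJ)/def2-SVP in the gas phase that comes to 15.3 kcal/mol. How far have the two forming bonds come at the transition state? The two forming bonds have made 25% of their change in bond order at the transition state, on average: by that measure (under 40% early, over 60% late) it is early; where it lies on the way, in per cent of the stretch, is another measure. The path runs in one stage. The atoms to look at again are C8, C5, C4 and N7. At 98% of the stretch of the path in which the bonds change the electronic energy at B3LYP-D3(BJ)/def2-SVP in the gas phase is 42.2 kcal/mol below the complex of the two partners, with C8-C5 at 1.53 Å (bond order 1.02), C4-N7 at 1.60 Å (0.94). At 98% of that stretch the path is not yet at its end: the energy there lies 10.6 kcal/mol above the minimum at the product end of the path. For the whole step, the calculation arrives at a reaction energy in electronic energy between the minima at the two ends of the path at B3LYP-D3(BJ)/def2-SVP in the gas phase that comes to -52.8 kcal/mol.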